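Start with the drawing: `CC[N-:9]/[N+:1](C)=[N:2]/C.C[CH:5]=[CH2:4]>>CC[N:9]1[N:1](C)[N:2](C)[C@H:5](C)[CH2:4]1`. The chain of three nitrogens carries a group on each atom. N9 has an ethyl group and the formal negative charge, N1 has a methyl group and the formal positive charge, and N2 has a methyl group and a double bond to N1. The alkene has a methyl group on C5, while C4 is a plain methylene end. So the two ends of the nitrogen chain differ, and so do the two ends of the alkene.

Two new bonds form, N2-C5 and N9-C4. N2-N1 drops to a single bond, and C5-C4 drops to a single bond. A ring of five atoms closes, made of N9, N1, N2, C5 and C4. The step drawn here, read from left to right, is a 1,3-dipolar cycloaddition of an azimine to an alkene. The saddle point in the calculation is endo, with the methyl group on C5 as the reference group.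

How high is the barrier to this step? From which starting point is that height counted, and how far does the number move when the starting point or the method is changed? Energies are given in electronic energy at ωB97M-V/def2-TZVP//B3LYP-D3(BJ)/def2-SVP in the gas phase and a barrier is counted from the separated molecules, unless something else is named. The step faces a barrier of 27.4 kcal/mol in electronic energy above the separated molecules at ωB97M-V/def2-TZVP//B3LYP-D3(BJ)/def2-SVP in the gas phase.

That count starts from the two molecules apart. The path itself starts from a complex of the two partners, a minimum of its own. The same saddle point carries a barrier of 18.7 kcal/mol in electronic energy above the complex of the two partners at ωB97M-V/def2-TZVP//B3LYP-D3(BJ)/def2-SVP in the gas phase. How far apart do the two starting points lie with the method used for the structures? Counted from the complex of the two partners the barrier in electronic energy at B3LYP-D3(BJ)/def2-SVP in the gas phase is 7.4 kcal/mol lower than counted from the separated molecules. One caution: in a basis of this size each partner borrows the other's basis functions once the two are close, which lowers the complex and the transition state by a few kcal/mol against the separated molecules (basis-set superposition).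

Now keep the structures in hand and swap the method. What does each one give? One set of structures, the saddle point and the minima on both sides as optimised at B3LYP-D3(BJ)/def2-SVP, gives a barrier in electronic energy above the separated molecules in the gas phase of 22.1 kcal/mol at B3LYP-D3(BJ)/def2-SVP, 21.3 kcal/mol at B3LYP-D3(BJ)/6-31G(d), 26.9 kcal/mol at M06-2X/def2-TZVP, 21.2 kcal/mol at PBE0-D3(BJ)/def2-SVP and 27.4 kcal/mol at ωB97M-V/def2-TZVP. Take the shifts one at a time. Set against B3LYP-D3(BJ)/def2-SVP, B3LYP-D3(BJ)/6-31G(d)//B3LYP-D3(BJ)/def2-SVP moves the barrier, counted from the separated molecules, by 0.8 kcal/mol: the two values count as about the same; both barriers are in electronic energy in the gas phase. Next, set against B3LYP-D3(BJ)/def2-SVP, PBE0-D3(BJ)/def2-SVP//B3LYP-D3(BJ)/def2-SVP moves the barrier, counted from the separated molecules, by 0.9 kcal/mol: the two values count as about the same; both barriers are in electronic energy in the gas phase. Then, set against B3LYP-D3(BJ)/def2-SVP, M06-2X/def2-TZVP//B3LYP-D3(BJ)/def2-SVP raises the barrier, counted from the separated molecules, by 4.8 kcal/mol; both barriers are in electronic energy in the gas phase.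

Where does the step lead? The product is `CC[N:9]1[CH2:4][C@@H:5](C)[N:2](C)[N:1]1C`, with the ethyl group on N9 and methyl groups on N1, N2 and C5. The step has a -31.9 kcal/mol reaction energy in electronic energy between the minima at the two ends of the path at ωB97M-V/def2-TZVP//B3LYP-D3(BJ)/def2-SVP in the gas phase. The same path shows a -27.4 kcal/mol reaction energy in electronic energy between the minima at the two ends of the path at B3LYP-D3(BJ)/def2-SVP in the gas phase.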